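`C=N[N:2](N)/[CH:3]=[CH:1]/C=O`

One bond has to be made: N2-C1 forms. Nothing breaks outright. C3-C1, drawn double in the reactant, drops to a single bond. That is the whole ledger, and I hold on to it.

Now the structures. I start from `C=N[N:2](N)/[CH:3]=[CH:1]/C=O`. N2 is bonded to C3 already. It also carries an amino group and the nitrogen of a methylene imine unit. C3 is doubly bonded to C1, and C1 bears the aldehyde group. I write the step as `C=N[N:2](N)/[CH:3]=[CH:1]/C=O>>C=N[N@@+:2]1(N)[C@@H:1](C=O)[CH-:3]1`. N2 reaches across to C1, the atom one position beyond its own neighbour C3. N2, C3 and C1 are then joined pairwise, so a ring closes. At the saddle point the reacting atoms form a ring of three atoms. In the product `C=N[N@@+:2]1(N)[C@@H:1](C=O)[CH-:3]1` N2 has four bonds and is drawn with a positive formal charge. C3 keeps one hydrogen and is drawn with a negative formal charge. A neutral chain goes in, and a structure with two opposite formal charges on adjacent atoms comes out.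

I note where the geometries come from. The saddle point and the minima on both sides were optimised at B3LYP-D3(BJ)/def2-SVP. Every other level is a single point on those geometries.

My questions are these. How high is the barrier at the level of the geometries? What do the other levels give for the same saddle point? How much does the number move from one level to the next, and which way?

I need a convention before any energy: energies are given in electronic energy at B3LYP-D3(BJ)/def2-SVP in the gas phase, unless something else is named, and a barrier is counted from the minimum at the reactant end of the path.

Now the barriers. According to the calculation, the barrier in electronic energy above the minimum at the reactant end of the path in the gas phase, always with the saddle point and the minima on both sides as optimised at B3LYP-D3(BJ)/def2-SVP, comes to 89.0 kcal/mol at B3LYP-D3(BJ)/def2-SVP, 90.3 kcal/mol at B3LYP/def2-SVP, 86.9 kcal/mol at M06-2X/def2-TZVP and 86.2 kcal/mol at ωB97M-V/def2-TZVP.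

Next I look at the two ends of the path. At the geometry's own level the calculation gives a 78.0 kcal/mol reaction energy in electronic energy between the minima at the two ends of the path at B3LYP-D3(BJ)/def2-SVP in the gas phase. With the dispersion term left out it gives a 79.6 kcal/mol reaction energy in electronic energy between the minima at the two ends of the path at B3LYP/def2-SVP//B3LYP-D3(BJ)/def2-SVP in the gas phase. Then comes a 69.4 kcal/mol reaction energy in electronic energy between the minima at the two ends of the path at M06-2X/def2-TZVP//B3LYP-D3(BJ)/def2-SVP in the gas phase. The remaining level yields a 69.7 kcal/mol reaction energy in electronic energy between the minima at the two ends of the path at ωB97M-V/def2-TZVP//B3LYP-D3(BJ)/def2-SVP in the gas phase.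

Now the shifts of the barrier, in the same order. For the dispersion term, the calculation says that at B3LYP-D3(BJ)/def2-SVP, in electronic energy, the D3(BJ) dispersion term lowers the barrier, counted from the minimum at the reactant end of the path, by 1.2 kcal/mol. For the next level it says that going from B3LYP-D3(BJ)/def2-SVP to M06-2X/def2-TZVP//B3LYP-D3(BJ)/def2-SVP, in electronic energy in the gas phase, lowers the barrier, counted from the minimum at the reactant end of the path, by 2.1 kcal/mol. For the remaining level it says that going from B3LYP-D3(BJ)/def2-SVP to ωB97M-V/def2-TZVP//B3LYP-D3(BJ)/def2-SVP, in electronic energy in the gas phase, lowers the barrier, counted from the minimum at the reactant end of the path, by 2.9 kcal/mol.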